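`CC[N+:6](=[CH2:5])[O-:9].C[CH:3]=[CH2:1]`

An ethyl group sits on N6 in `CC[N+:6](=[CH2:5])[O-:9]`. N6 carries the positive charge and holds a double bond to the methylene carbon C5 and a single bond to O9, and O9 carries the negative charge. In `C[CH:3]=[CH2:1]` a methyl group sits on C3, and C3 holds a double bond to the methylene end C1. C5 and C1 each carry two hydrogens, and C3 carries one.

The step as a whole is `CC[N+:6](=[CH2:5])[O-:9].C[CH:3]=[CH2:1]>>CC[N:6]1[CH2:5][C@@H:3](C)[CH2:1][O:9]1`. The step drawn here, read from left to right, is a 1,3-dipolar cycloaddition of a nitrone to an alkene.

Two bonds form, C5-C3 and O9-C1. C5-N6 drops to a single bond and C3-C1 drops to a single bond, and N6 stays bonded to O9 in both drawings. Going round the ring of `CC[N:6]1[CH2:5][C@@H:3](C)[CH2:1][O:9]1` from N6, a ring of five atoms, one meets C5, then C3 with its methyl group, then C1, then O9, and so back to N6. The ethyl group stays on N6, and the product carries no formal charge on N6 or O9. In the calculation the transition state is endo, with the methyl group as the reference group, and its reacting atoms form a ring of five atoms.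

For the path itself, energies are given in electronic energy at B3LYP-D3(BJ)/def2-SVP in the gas phase and a barrier is counted from the complex of the two partners, unless something else is named. Likewise, the bond orders are of Wiberg's kind, in the IAO basis and the charges are IAO charges.

How far apart do C5 and C3 stand on the climb, and O9 and C1? 26% of the way along the stretch of the path in which the bonds change, the electronic energy at B3LYP-D3(BJ)/def2-SVP in the gas phase lies 9.9 kcal/mol above the complex of the two partners; C5-C3 measures 2.41 Å (bond order 0.17), O9-C1 measures 2.33 Å (0.16).

How high does the climb go? The climb comes out as a barrier of 13.9 kcal/mol above the complex of the two partners, in electronic energy at B3LYP-D3(BJ)/def2-SVP in the gas phase. Beside it stands a barrier of 17.9 kcal/mol above the complex of the two partners, in electronic energy at ωB97M-V/def2-TZVP//B3LYP-D3(BJ)/def2-SVP in the gas phase.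

Where on the path does the transition state lie? The transition state lies at 47% of the stretch of the path in which the bonds change.

How far have the two forming bonds C5-C3 and O9-C1 come there? Early or late is judged here by the bond orders: on average the two forming bonds have come 39% of their way at the transition state (early under 40%, late over 60%), which makes it early; the place on the way, in per cent of the stretch, is a second measure. Seen whole, the path has a single stage.

What do C5-C3 and O9-C1 measure on the way down from the transition state? 98% of the way along the stretch of the path in which the bonds change, the electronic energy at B3LYP-D3(BJ)/def2-SVP in the gas phase lies 17.3 kcal/mol below the complex of the two partners; C5-C3 measures 1.60 Å (bond order 0.94), O9-C1 measures 1.60 Å (0.87).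

Then, the path goes on beyond the point at 98% of that stretch: the energy there is still 7.4 kcal/mol above the minimum at the product end of the path. The calculation gives a reaction energy that comes to -24.7 kcal/mol between the minima at the two ends of the path, in electronic energy at B3LYP-D3(BJ)/def2-SVP in the gas phase.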